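Take the step `CO[C:5]1=[N:8][C@H:6](c2cccc(F)c2)[CH2:2]1>>CO[C:5](/[N:8]=[CH:6]/c1cccc(F)c1)=[CH2:2]` and ask first what has to be made and what has to be broken. C2-C6 breaks. C2-C5 rises to a double bond. N8-C6 rises to a double bond. C5-N8 drops to a single bond. No pair of atoms that was unbonded at the start ends up bonded. The methoxy group stays on C5, the fluorinated aryl ring stays on C6, and C2 ends as a methylene end. The reactant `COC1=N[C@H](c2cccc(F)c2)C1` holds a four-membered ring, and the product `C=C(/N=C/c1cccc(F)c1)OC` holds none. The step drawn here, read from left to right, is a four-electron ring opening of a 1-azetine.

A careful reader now has questions. How high is the barrier of this step? From which structure is that height counted? Does the number move when the energy is evaluated by another method on the same geometries? And where does the step end, above or below its start?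

A height means nothing until its terms are fixed: the level is ωB97M-V/def2-TZVP//B3LYP-D3(BJ)/def2-SVP in the gas phase and the energies are given in electronic energy, unless something else is named; a barrier is counted from the reactant at its lowest located minimum. For this step the calculation finds a barrier in electronic energy above the reactant at its lowest located minimum at ωB97M-V/def2-TZVP//B3LYP-D3(BJ)/def2-SVP in the gas phase that comes to 34.2 kcal/mol.

Now the starting point of the count. A single molecule stands on the left, so there are no separated partners to count from. Yet the path has its own end on the reactant side, and that minimum is a possible zero in its own right. What does the count from there come to? The climb comes out as a barrier in electronic energy above the minimum at the reactant end of the path at ωB97M-V/def2-TZVP//B3LYP-D3(BJ)/def2-SVP in the gas phase that comes to 34.2 kcal/mol.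

Next, the method. The geometries can stay exactly where they are while the energy alone is evaluated anew, and a sceptic wants to see each result. With the saddle point and the minima on both sides kept as optimised at B3LYP-D3(BJ)/def2-SVP, the barrier in electronic energy above the reactant at its lowest located minimum in the gas phase comes to 29.0 kcal/mol at B3LYP-D3(BJ)/def2-SVP, 32.9 kcal/mol at PBE0-D3(BJ)/def2-SVP, 31.8 kcal/mol at PBE0-D3(BJ)/def2-TZVP, 35.9 kcal/mol at ωB97X-D/def2-SVP and 34.2 kcal/mol at ωB97M-V/def2-TZVP.

Each figure can also be held against the level that produced the geometries. For the first re-evaluation, set against B3LYP-D3(BJ)/def2-SVP, PBE0-D3(BJ)/def2-SVP//B3LYP-D3(BJ)/def2-SVP raises the barrier, counted from the reactant at its lowest located minimum, by 3.9 kcal/mol, both in electronic energy in the gas phase. For the second, set against B3LYP-D3(BJ)/def2-SVP, PBE0-D3(BJ)/def2-TZVP//B3LYP-D3(BJ)/def2-SVP raises the barrier, counted from the reactant at its lowest located minimum, by 2.9 kcal/mol, both in electronic energy in the gas phase. For the third, set against B3LYP-D3(BJ)/def2-SVP, ωB97X-D/def2-SVP//B3LYP-D3(BJ)/def2-SVP raises the barrier, counted from the reactant at its lowest located minimum, by 6.9 kcal/mol, both in electronic energy in the gas phase.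

One question remains: does the open chain lie above or below the ring? The step ends with a reaction energy of 5.3 kcal/mol in electronic energy between the minima at the two ends of the path at ωB97M-V/def2-TZVP//B3LYP-D3(BJ)/def2-SVP in the gas phase. The calculation also has a reaction energy of -1.4 kcal/mol in electronic energy between the minima at the two ends of the path at B3LYP-D3(BJ)/def2-SVP in the gas phase.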